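Question: follow this step along its path from the reactant end to the product end: `FC(F)(F)O/[CH:6]=[CH:2]/[CH:4]=[CH:9]/CCC[CH:5]=[CH2:1]>>FC(F)(F)O[C@H:6]1[CH2:1][C@@H:5]2CCC[C@H:9]2[CH:4]=[CH:2]1`.

Answer: the reactant end of the path holds the open chain `FC(F)(F)O/[CH:6]=[CH:2]/[CH:4]=[CH:9]/CCC[CH:5]=[CH2:1]`. C6 carries the trifluoromethoxy group through oxygen and is double-bonded to C2. C2 is singly bonded to C4, and C4 is double-bonded to C9. From C9 a chain of three methylene groups runs to C5, and C5 is double-bonded to the terminal methylene carbon C1. At this end C1 and C6 are unbonded, and so are C5 and C9.

The product is `FC(F)(F)O[C@H:6]1[CH2:1][C@@H:5]2CCC[C@H:9]2[CH:4]=[CH:2]1`. Two bonds form, C9-C5 and C6-C1. C2-C6, C5-C1 and C9-C4 each drop to a single bond, and C4-C2 rises to a double bond. The product as drawn holds a six-membered ring fused to a five-membered ring. C5 and C9 are the two carbons that the rings share, and the trifluoromethoxy group stays on C6.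

As drawn, from left to right, this step is an intramolecular Diels-Alder reaction. What follows is electronic energy at B3LYP-D3(BJ)/def2-SVP in the gas phase, with each barrier counted from the minimum at the reactant end of the path, wherever nothing else is named. The bond orders are of Wiberg's kind, in the IAO basis. The path of this step is traced through the atoms C9, C5, C6 and C1. The path has a single stage.

Where does the transition state lie? The transition state lies at 47% of the stretch of the path in which the bonds change. At that saddle point, the atoms to look at are the pairs C9 with C5 and C6 with C1: 47% into the stretch of the path in which the bonds change, the electronic energy at B3LYP-D3(BJ)/def2-SVP in the gas phase stands at 18.6 kcal/mol above the minimum at the reactant end of the path; C9-C5 is 2.19 Å long (bond order 0.36), C6-C1 is 2.25 Å long (0.36). For the height of the barrier, the calculation gives an 18.6 kcal/mol barrier above the minimum at the reactant end of the path, in electronic energy at B3LYP-D3(BJ)/def2-SVP in the gas phase. Beside it stands a 23.9 kcal/mol barrier above the minimum at the reactant end of the path, in electronic energy at ωB97M-V/def2-TZVP//B3LYP-D3(BJ)/def2-SVP in the gas phase. The ring fusion at this saddle point is trans.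

How far have the bond changes come at this point? Judged by how far the bond changes have come at the transition state, 37% on average (under 40% early, over 60% late), the transition state is early; the per cent of the stretch says where it lies on the way, which is another measure. Which of the two new bonds has come further at the transition state? C9-C5 and C6-C1 are about equally far along at the transition state. And do C6-C1 and C9-C5 change together, or one after the other? Along the path C6-C1 and C9-C5 change together. At what point of the stretch is each new bond half changed? C9-C5 is half changed at 55% of the stretch of the path in which the bonds change, and C6-C1 is half changed at 55% of that stretch.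

Next, the same pairs of atoms are the ones to look at, C9 with C5 and C6 with C1: 76% into the stretch of the path in which the bonds change, the electronic energy at B3LYP-D3(BJ)/def2-SVP in the gas phase stands at 2.7 kcal/mol above the minimum at the reactant end of the path; C9-C5 is 1.88 Å long (bond order 0.78), C6-C1 is 1.94 Å long (0.79). From the point at 76% of that stretch the energy has 38.9 kcal/mol yet to fall to the minimum at the product end of the path. The step as drawn comes out at a -36.2 kcal/mol reaction energy between the minima at the two ends of the path, in electronic energy at B3LYP-D3(BJ)/def2-SVP in the gas phase.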